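`CC(C)(C)/[CH:2]=[N+:6](/C)[O-:8].[CH2:7]=[CH2:4]`

I start with the ring in which the bonds change. At the saddle point the reacting atoms close a ring of five atoms. I walk round it: C2, N6, O8, C4, C7, and back to C2. Three of them come from `CC(C)(C)/[CH:2]=[N+:6](/C)[O-:8]`. The other two come from `[CH2:7]=[CH2:4]`.

I read the three-atom partner. C2 carries one hydrogen and the tert-butyl group. It is drawn with a double bond to N6. N6 carries a methyl group and a formal positive charge. O8 hangs on N6 and carries the formal negative charge. The two-atom partner is plain: two methylene ends, C7 and C4, joined by a double bond.

Now the product, `CC(C)(C)[C@@H:2]1[N:6](C)[O:8][CH2:4][CH2:7]1`. C2-C7 forms. O8-C4 forms. C2-N6 drops to a single bond. C7-C4 drops to a single bond. The formal charges on N6 and O8 are gone in the drawing. C2 becomes a stereocentre.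

That is the step. Next, the bookkeeping for energies: the level is B3LYP-D3(BJ)/def2-SVP in the gas phase and the energies are given in electronic energy, unless something else is named; a barrier is counted from the separated molecules. The saddle point and the minima on both sides were optimised there, and every other level is a single point on those geometries.

What is open? How high is the barrier at the geometry's own level? What does each other level make of it? How large is each shift, and which way does it go?

I commit to the reference value. The calculation gives a barrier of 11.0 kcal/mol in electronic energy above the separated molecules at B3LYP-D3(BJ)/def2-SVP in the gas phase.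

I go through the other levels by name. I keep the functional and the basis and take away the dispersion term, and the calculation gives a barrier of 19.1 kcal/mol in electronic energy above the separated molecules at B3LYP/def2-SVP//B3LYP-D3(BJ)/def2-SVP in the gas phase. I restore the term and change the basis set, and the calculation gives a barrier of 15.3 kcal/mol in electronic energy above the separated molecules at B3LYP-D3(BJ)/def2-TZVP//B3LYP-D3(BJ)/def2-SVP in the gas phase. I change the functional on that basis, and the calculation gives a barrier of 16.1 kcal/mol in electronic energy above the separated molecules at M06-2X/def2-TZVP//B3LYP-D3(BJ)/def2-SVP in the gas phase. The remaining functional stands on the geometry's own basis, and the calculation gives a barrier of 10.0 kcal/mol in electronic energy above the separated molecules at PBE0-D3(BJ)/def2-SVP//B3LYP-D3(BJ)/def2-SVP in the gas phase.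

Now the reaction energies, same order. At the geometry's own level the calculation gives a reaction energy of -29.9 kcal/mol in electronic energy between the separate, relaxed molecules of the two sides at B3LYP-D3(BJ)/def2-SVP in the gas phase. Next it gives a reaction energy of -23.0 kcal/mol in electronic energy between the separate, relaxed molecules of the two sides at B3LYP/def2-SVP//B3LYP-D3(BJ)/def2-SVP in the gas phase. Then it gives a reaction energy of -23.1 kcal/mol in electronic energy between the separate, relaxed molecules of the two sides at B3LYP-D3(BJ)/def2-TZVP//B3LYP-D3(BJ)/def2-SVP in the gas phase. Then comes a reaction energy of -32.7 kcal/mol in electronic energy between the separate, relaxed molecules of the two sides at M06-2X/def2-TZVP//B3LYP-D3(BJ)/def2-SVP in the gas phase. The closing entry is a reaction energy of -37.3 kcal/mol in electronic energy between the separate, relaxed molecules of the two sides at PBE0-D3(BJ)/def2-SVP//B3LYP-D3(BJ)/def2-SVP in the gas phase.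

Now the shifts of the barrier, same order again. By the calculation, going from B3LYP-D3(BJ)/def2-SVP to B3LYP/def2-SVP//B3LYP-D3(BJ)/def2-SVP, in electronic energy in the gas phase, raises the barrier, counted from the separated molecules, by 8.1 kcal/mol. Next, going from B3LYP-D3(BJ)/def2-SVP to B3LYP-D3(BJ)/def2-TZVP//B3LYP-D3(BJ)/def2-SVP, in electronic energy in the gas phase, raises the barrier, counted from the separated molecules, by 4.3 kcal/mol. Then, going from B3LYP-D3(BJ)/def2-SVP to M06-2X/def2-TZVP//B3LYP-D3(BJ)/def2-SVP, in electronic energy in the gas phase, raises the barrier, counted from the separated molecules, by 5.2 kcal/mol. Finally, going from B3LYP-D3(BJ)/def2-SVP to PBE0-D3(BJ)/def2-SVP//B3LYP-D3(BJ)/def2-SVP, in electronic energy in the gas phase, moves the barrier, counted from the separated molecules, by 1.0 kcal/mol, which counts as about the same.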